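You start with what sits on the reacting atoms in `C/[CH:1]=[CH:3]/N.N[CH:8]=[O:9]>>C[CH:1]1[C@H:8](N)[O:9][C@H:3]1N`: C1 carries a methyl group, C3 an amino group, and C8 an amino group along with its double bond to O9. The steps of one class all share one pattern of changing bonds between the same elements; in this step a carbon-carbon bond forms, a carbon-oxygen bond forms, a carbon-carbon double bond becomes a single bond and a carbon-oxygen double bond becomes a single bond; the members are steps that start from two molecules, taken from a public data set and computed anew. For the class it counts which bonds change and which of them share an atom, nothing else in the molecules; no member has more than 10 non-hydrogen atoms. What are the two molecules, then? One is an enamine with a chain of three carbons: the methyl carbon, then C1, then C3, with the amino nitrogen on C3 and a double bond between C3 and C1. Each of those two alkene carbons also carries one hydrogen, and the methyl and amino groups are drawn trans across the double bond. The other molecule is formamide: C8 bears one hydrogen and the amino group, and O9 is its carbonyl oxygen. Which atoms meet? C1 pairs with C8 and C3 with O9, giving the new bonds C1-C8 and C3-O9. The C3-C1 bond drops to a single bond, and the C8-O9 bond drops to a single bond. What do you get? An oxetane, a ring of four atoms running C1, C8, O9, C3. C1 now bears the methyl group and a hydrogen, C3 the amino group and a hydrogen, and C8 the amino group and a hydrogen. The drawing marks a configuration at C3 and at C8, and none at C1. Geometries from B3LYP-D3(BJ)/def2-SVP; on them electronic energies in the gas phase, barriers from the separated molecules. From B3LYP-D3(BJ)/def2-SVP to ωB97M-V/def2-TZVP this step's barrier goes from 42.1 kcal/mol to 42.8 kcal/mol: by +0.7 kcal/mol. In its class, 193 steps computed alike, the same change comes to +1.0 kcal/mol in the median and to between -0.5 kcal/mol and +3.1 kcal/mol in eight of ten: this step lies inside that span. Here the allowance outweighs the class's median move, +1.0 kcal/mol; take the barrier at B3LYP-D3(BJ)/def2-SVP of a next step computed alike and add the median of its class; the barrier at ωB97M-V/def2-TZVP should lie within 2.1 kcal/mol of that: the sum lay that near in eight of ten or more of the steps counted. Left as it stands, this step's 42.1 kcal/mol at B3LYP-D3(BJ)/def2-SVP lies 0.7 kcal/mol from its barrier at ωB97M-V/def2-TZVP; once the median is added the distance is 0.3 kcal/mol (the sum: 43.1 kcal/mol): within the allowance. This step is itself among the 193 steps counted.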